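The bonds to make and to break carry their atom labels in the drawn reaction `C[N+:2](=[CH2:7])[CH-:1]N.C[CH3:9]>>C[N:2]([CH2:7][CH2:9]C)[CH2:1]N`. The bonds that change in this step: a carbon-carbon bond forms, a carbon-hydrogen bond forms, a carbon-hydrogen bond breaks and a carbon-nitrogen double bond becomes a single bond; the members of its class, steps that start from two molecules, drawn from a public data set and recomputed here, share this pattern. The class takes in which changing bonds share an atom and leaves out all else in a structure; in size the members go up to 9 non-hydrogen atoms. C7-C9 and C1-H9 are the two bonds that form, and C9-H9 is the one that breaks. One reactant, `[CH2:7]=[N+:2](C)[CH-:1]N`, is a neutral molecule with two formal charges on adjacent atoms: N2 carries the positive charge and C1 the negative charge. N2 bears a methyl group and is joined to C1 by a single bond and to the methylene end C7 by a double bond. C1 bears one hydrogen and an amino group. The other reactant, `C[CH3:9]`, is ethane: C9 is one of its two carbons, with H9 among its three hydrogens and a methyl group as its neighbour. C7-N2 drops to a single bond. At the saddle point the reacting atoms C1, N2, C7, C9 and H9 form a ring of five atoms. The product, `C[CH2:9][CH2:7][N:2](C)[CH2:1]N`, carries no formal charge: N2 now bears a propyl chain, made up of C7, C9 and the methyl group from ethane, and C1 now bears two hydrogens beside its amino group. Gas phase, electronic energies, barriers from the separated molecules; the geometries come from B3LYP-D3(BJ)/def2-SVP. This step's barrier reads 38.9 kcal/mol at M06-2X/def2-TZVP and 38.3 kcal/mol at ωB97M-V/def2-TZVP, a move by -0.6 kcal/mol. The class's own record, 54 steps computed alike: a median move of -1.4 kcal/mol, eight of ten from -2.1 kcal/mol to -0.5 kcal/mol: this step lies inside that span. The barrier at ωB97M-V/def2-TZVP of a next step computed alike is estimated by its barrier at M06-2X/def2-TZVP with the class's median added, give or take 0.9 kcal/mol: eight of ten or more of the counted steps lay inside. Taken as it is, this step's barrier at M06-2X/def2-TZVP misses the one at ωB97M-V/def2-TZVP by 0.6 kcal/mol; adding the median gives 37.5 kcal/mol and leaves 0.8 kcal/mol: within the allowance; for this one step adding the median widens the miss. The 54 steps counted include this step.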